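`CCOc1ccc(-[c:1]2[n:6][s:7][c:9](=O)[o:2]2)s1`

Start with what you can see on the page. You have a five-membered ring. C1 carries an ethoxy-substituted thiophene ring and is bonded to both N6 and O2. N6 is bonded to S7, S7 to C9, and C9 to O2, and C9 also carries a carbonyl oxygen. Here is the reaction as drawn: `CCOc1ccc(-[c:1]2[n:6][s:7][c:9](=O)[o:2]2)s1>>CCOc1ccc([C:1]#[N+:6][S-:7])s1.O=[C:9]=[O:2]`. As drawn, from left to right, this step is a loss of carbon dioxide from a 1,3,4-oxathiazol-2-one to a nitrile sulfide. On the right you find C1, N6 and S7 in an open chain, with a formal positive charge on N6 and a formal negative charge on S7. C9 and O2 now sit in carbon dioxide. Two bonds break, C1-O2 and S7-C9.

What would you expect from these structures? The forecaster pictured both bonds lengthening through a single transition state, with no intermediate. The forecaster reasoned that S7-C9 would stretch first, since an acyl-sulfur bond should be long and weak and sulfur should tolerate the developing negative charge. The forecaster mistakenly argued that the ethoxythiophene should strengthen C1-O2 by pushing electron density into C1 (such donation would, if anything, weaken the bond), and expected that this bond would follow S7-C9. The forecaster judged that the nitrile sulfide would be a high-energy dipole, and that the transition state would therefore sit late. Strong heating should be needed for this loss of carbon dioxide, and the forecaster concluded that the barrier would be set accordingly, with the donating aryl group lowering it slightly.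

Now walk along the path with me. Energies are given in electronic energy at B3LYP-D3(BJ)/def2-SVP in the gas phase, unless something else is named, and a barrier is counted from the minimum at the reactant end of the path. Bond orders are Wiberg bond orders in the IAO basis and charges are IAO charges.

Put your finger on C1-O2 and S7-C9: 24% into the stretch of the path in which the bonds change, the electronic energy at B3LYP-D3(BJ)/def2-SVP in the gas phase stands at 26.4 kcal/mol above the minimum at the reactant end of the path; C1-O2 is 1.77 Å long (bond order 0.61), S7-C9 is 1.96 Å long (0.81).

Where does the transition state lie? The transition state lies at 45% of the stretch of the path in which the bonds change. The blind forecast that the transition state would be late does not hold: judged by how far the bond changes have come at the transition state, 59% on average (under 40% early, over 60% late), the transition state is central; the per cent of the stretch says where it lies on the way, which is another measure.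

How high is the barrier? The calculation gives a 40.2 kcal/mol barrier in electronic energy above the minimum at the reactant end of the path at ωB97M-V/def2-TZVP//B3LYP-D3(BJ)/def2-SVP in the gas phase. Beside it stands a 33.3 kcal/mol barrier in electronic energy above the minimum at the reactant end of the path at B3LYP-D3(BJ)/def2-SVP in the gas phase. The blind forecast of 32.0 kcal/mol for the barrier in electronic energy above the minimum at the reactant end of the path at B3LYP-D3(BJ)/def2-SVP in the gas phase was 1.3 kcal/mol too low, which counts as a hit.

Do the two bonds change together or one after the other? The blind forecast that S7-C9 would change before C1-O2 along the path does not hold: along the path S7-C9 lags behind C1-O2. C1-O2 is half changed at 30% of the stretch of the path in which the bonds change, and S7-C9 is half changed at 50% of that stretch.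

As for the shape of the path, the blind forecast that the path would run in one stage holds: along the path the bonds change in one stage.

Now go back to C1-O2 and S7-C9 one last time: 100% into the stretch of the path in which the bonds change, the electronic energy at B3LYP-D3(BJ)/def2-SVP in the gas phase stands at 18.2 kcal/mol above the minimum at the reactant end of the path; C1-O2 is 2.53 Å long (bond order 0.01), S7-C9 is 2.70 Å long (0.10).

At 100% of that stretch the path is not yet at its end: the energy there lies 10.1 kcal/mol above the minimum at the product end of the path. The calculation arrives at a reaction energy in electronic energy between the minima at the two ends of the path at B3LYP-D3(BJ)/def2-SVP in the gas phase that comes to 8.1 kcal/mol. On the same geometries the more reliable ωB97M-V/def2-TZVP gives this step a reaction energy of +17.8 kcal/mol.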